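The question is how high the barrier of the step `CCOc1cc[n:9]cc1.C1CC1[CH2:7][Br:6]>>CCOc1cc[n+:9]([CH2:7]C2CC2)cc1.[Br-:6]` stands and what its transition state looks like.

The forecaster thought that the ethoxy group on the ring should feed electron density toward N9 and make that nitrogen a stronger nucleophile. The forecaster expected this push to lower the barrier relative to a ring that lacks the ethoxy group.

As drawn, from left to right, this step is a Menshutkin-type alkylation of an azine at nitrogen by an alkyl halide.

Partner A is `CCOc1cc[n:9]cc1`, which bears N9, and partner B is `[Br:6][CH2:7]C1CC1`, which bears Br6 and C7. The ring of partner A has six atoms with N9 among them, and the ethoxy group stands on the ring carbon opposite N9. In partner B, C7 is a methylene carbon joined to Br6 and to a three-membered ring. Both reactants are neutral. N9-C7 forms and C7-Br6 breaks, and the products are `CCOc1cc[n+:9]([CH2:7]C2CC2)cc1`, with a formal positive charge on N9, and `[Br-]`. The three-membered ring and the ethoxy group stand unchanged on both sides of the arrow.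

The forecaster reasoned that a primary carbon with a compact ring should stay open to attack from the back. It thought that the small ring could also help carry positive character at C7 in the transition state. The forecaster assumed that the polar surroundings would stabilise the charge-separated transition state. It judged that the electron-rich nitrogen and the help from the small ring should bring the barrier down. The forecaster argued that C7-Br6 should be stretched beyond its normal length at the transition state and that N9-C7 should still be long. It concluded that partial bond making and partial bond breaking should give a central transition state.

With the structures read, the energies come next. The level is B3LYP-D3(BJ)/ma-def2-SVP (with p functions on hydrogen) in a conductor-like polarizable continuum model of acetonitrile and the energies are given in electronic energy, unless something else is named; a barrier is counted from the separated molecules; the geometries were optimised in that medium too. The path has a single stage, and the saddle point has a single imaginary frequency of 287i cm-1. N9-C7 makes up 49% of the stretching of the two forming and breaking bonds in the imaginary mode, and C7-Br6 makes up 51% of the stretching of the two forming and breaking bonds in the imaginary mode.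

Over the whole step the calculation has a -25.6 kcal/mol reaction energy in electronic energy between the separate, relaxed molecules of the two sides at B3LYP-D3(BJ)/ma-def2-SVP (with p functions on hydrogen) in a conductor-like polarizable continuum model of acetonitrile. How high is the climb to the saddle point? The computed answer is a 9.2 kcal/mol barrier in electronic energy above the separated molecules at B3LYP-D3(BJ)/ma-def2-SVP (with p functions on hydrogen) in a conductor-like polarizable continuum model of acetonitrile. The blind forecast of 22.0 kcal/mol for the barrier in electronic energy above the separated molecules at B3LYP-D3(BJ)/ma-def2-SVP (with p functions on hydrogen) in a conductor-like polarizable continuum model of acetonitrile lies 12.8 kcal/mol over the calculated value.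

Two questions remain about that climb: what it costs each molecule, and what the frontier orbitals look like. The bill opens with 1.0 kcal/mol of electronic energy to distort partner A into its transition-state shape at B3LYP-D3(BJ)/ma-def2-SVP (with p functions on hydrogen) in a conductor-like polarizable continuum model of acetonitrile. It goes on with 14.2 kcal/mol of electronic energy to distort partner B into its transition-state shape at B3LYP-D3(BJ)/ma-def2-SVP (with p functions on hydrogen) in a conductor-like polarizable continuum model of acetonitrile. Against these costs stands an electronic interaction energy of -6.1 kcal/mol between the two distorted partners at the transition state at B3LYP-D3(BJ)/ma-def2-SVP (with p functions on hydrogen) in a conductor-like polarizable continuum model of acetonitrile. Turning to the orbitals, partner A has the HOMO of partner A at -7.0 eV and the LUMO of partner A at -0.8 eV. Partner B has the HOMO of partner B at -7.7 eV and the LUMO of partner B at -0.6 eV. Across the two molecules, the gap from the HOMO of partner B to the LUMO of partner A, 6.8 eV, is larger than the gap from the HOMO of partner A to the LUMO of partner B, 6.4 eV.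

The geometry comes next, and only the two changing bonds need reading, beginning with the one that breaks. Partner B comes in with C7-Br6 measuring 2.01 Å at the reactant end of the path. The optimised saddle structure has C7-Br6 measuring 2.55 Å at the transition state. The forecast of 2.45 Å for C7-Br6 is 0.10 Å shorter than the calculated value and counts as a hit.

Now the bond that forms. The path ends with N9-C7 measuring 1.49 Å at the product end of the path. The computed saddle geometry holds N9-C7 measuring 2.38 Å at the transition state. The forecast of 2.10 Å for N9-C7 is 0.28 Å shorter than the calculated value. The three reacting atoms make an angle N9-C7-Br6 of 155° at the transition state.

Charges and bond orders are the last two things to read at the saddle point. Bond orders are Wiberg bond orders in the IAO basis and charges are IAO charges. How far has charge moved between the two molecules? Partner A has given up 0.17 e of charge at the transition state, and partner B has taken up 0.17 e of charge at the transition state. On the leaving atom the calculation sets -0.17 e on Br6 at the reactant end of the path beside -0.65 e on Br6 at the transition state. On the attacking atom it sets -0.36 e on N9 at the reactant end of the path beside -0.26 e on N9 at the transition state. The carbon between them has -0.23 e on C7 at the reactant end of the path beside -0.07 e on C7 at the transition state.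

How far have the bonds come? The calculation reports N9-C7 with a bond order of 0.20 and C7-Br6 with a bond order of 0.44. N9-C7 stands at 22% of its change in bond order, and C7-Br6 stands at 53% of its change in bond order. The two forming and breaking bonds have made 37% of their change in bond order on average. The blind forecast that the transition state would be central does not hold: this is an early transition state.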